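`c1ccc([C:6]2=[CH:8][CH:9]=[CH:3]C2)cc1.N#C[C:4]#[CH:2]`

Let us start with the substituents on the board: a phenyl group sits on C6 of the five-membered ring, and a cyano group sits on C4 of the alkyne, next to C2, which carries a hydrogen. C3, at the far end of the ring's two double bonds, also carries a hydrogen. The whole step as drawn is `c1ccc([C:6]2=[CH:8][CH:9]=[CH:3]C2)cc1.N#C[C:4]#[CH:2]>>N#C[C:4]1=[CH:2][C@@H:3]2C[C@@:6]1(c1ccccc1)[CH:8]=[CH:9]2`. As drawn, from left to right, this step is a Diels-Alder reaction with an alkyne as the dienophile. Two bonds form, C3-C2 and C6-C4, so the reacting atoms make a ring of six atoms at the transition state. C9-C8 rises to a double bond, while C8-C6 and C3-C9 drop to single bonds and C2-C4 drops from a triple to a double bond.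

What might we anticipate from these structures alone? The forecaster reasoned that the cyano group would lower the unoccupied orbital of the alkyne and that the phenyl group would raise the occupied orbital of the diene. A good orbital match should follow from that. The forecaster thought the locked ring would pay no conformational penalty. The forecaster judged that the stiff alkyne and the quaternary centre forming at C6 would add to the barrier. For the reaction energy, the forecaster expected the change of two pi bonds into two sigma bonds to release a lot of energy. Lost phenyl conjugation at C6 would cost some of that, and the cyano group's conjugation with the new double bond would give some back.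

So how high is the climb? What follows is electronic energy at ωB97M-V/def2-TZVP on geometries from B3LYP-D3(BJ)/def2-SVP in the gas phase, with each barrier counted from the separated molecules, wherever nothing else is named. For this saddle point the calculation gives a barrier that comes to 15.1 kcal/mol above the separated molecules, in electronic energy at ωB97M-V/def2-TZVP//B3LYP-D3(BJ)/def2-SVP in the gas phase. As for that height, the blind forecast of 14.0 kcal/mol for the barrier in electronic energy above the separated molecules at ωB97M-V/def2-TZVP//B3LYP-D3(BJ)/def2-SVP in the gas phase was 1.1 kcal/mol too low, which counts as a hit.

Now we walk through the kinds of energy. Zero-point energy is the vibrational energy a molecule keeps even in its lowest state. With that term we reach a barrier that comes to 16.2 kcal/mol above the separated molecules, in electronic energy with zero-point energy at ωB97M-V/def2-TZVP//B3LYP-D3(BJ)/def2-SVP in the gas phase. Enthalpy brings us to a barrier that comes to 15.5 kcal/mol above the separated molecules, in enthalpy at ωB97M-V/def2-TZVP//B3LYP-D3(BJ)/def2-SVP in the gas phase. Free energy then takes us to a barrier that comes to 27.7 kcal/mol above the separated molecules, in free energy (harmonic, 1 atm) at ωB97M-V/def2-TZVP//B3LYP-D3(BJ)/def2-SVP in the gas phase. The standard state comes next, and here we find a barrier that comes to 25.9 kcal/mol above the separated molecules, in free energy (harmonic, 1 M) at ωB97M-V/def2-TZVP//B3LYP-D3(BJ)/def2-SVP in the gas phase. Its low-mode counterpart is a barrier that comes to 26.2 kcal/mol above the separated molecules, in free energy (low modes after Grimme, 1 M) at ωB97M-V/def2-TZVP//B3LYP-D3(BJ)/def2-SVP in the gas phase.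

Next we keep the geometries and vary the method. With the saddle point and the minima on both sides kept as optimised at B3LYP-D3(BJ)/def2-SVP, the barrier in electronic energy above the separated molecules in the gas phase comes to 7.6 kcal/mol at B3LYP-D3(BJ)/def2-SVP, 5.8 kcal/mol at PBE0-D3(BJ)/def2-SVP, 7.9 kcal/mol at PBE0-D3(BJ)/def2-TZVP, 15.4 kcal/mol at ωB97X-D/def2-TZVP and 15.1 kcal/mol at ωB97M-V/def2-TZVP. We can also hold one of these against the level that made the geometries: from B3LYP-D3(BJ)/def2-SVP to ωB97X-D/def2-TZVP//B3LYP-D3(BJ)/def2-SVP the barrier, counted from the separated molecules, rises by 7.8 kcal/mol; both barriers are in electronic energy in the gas phase.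

Last we surround the molecules with a continuum. We take one solvent to begin with: going from the gas phase to a conductor-like polarizable continuum model of acetonitrile at B3LYP-D3(BJ)/def2-SVP, in electronic energy, lowers the barrier, counted from the separated molecules, by 1.1 kcal/mol. Now the other solvent: going from the gas phase to a conductor-like polarizable continuum model of toluene at B3LYP-D3(BJ)/def2-SVP, in electronic energy, moves the barrier, counted from the separated molecules, by 0.4 kcal/mol: the two values count as about the same.

Where does the step lead? The step closes with a reaction energy of -33.6 kcal/mol between the minima at the two ends of the path, in electronic energy at ωB97M-V/def2-TZVP//B3LYP-D3(BJ)/def2-SVP in the gas phase. We also have a reaction energy of -37.7 kcal/mol between the separate, relaxed molecules of the two sides, in electronic energy at ωB97M-V/def2-TZVP//B3LYP-D3(BJ)/def2-SVP in the gas phase. The blind forecast of -34.0 kcal/mol for the reaction energy in electronic energy between the separate, relaxed molecules of the two sides at ωB97M-V/def2-TZVP//B3LYP-D3(BJ)/def2-SVP in the gas phase was 3.7 kcal/mol too high.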